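What does the barrier of this ketene step come to in two kinds of calculation, and what can be carried to a next step of its class?

Let us start from the drawing, where the groups on the reacting atoms can be read off: `CC[CH:4]=[C:3]=O.CCO[CH:5]=[CH2:9]>>CCO[C@H:5]1[C:3](=O)[C@H:4](CC)[CH2:9]1`. As drawn, from left to right, this step is a [2+2] cycloaddition of a ketene with an alkene to a cyclobutanone. In the ketene, C3 carries the oxygen by a double bond and is doubly bonded to C4 as well. C4 carries one hydrogen and an ethyl group. The other molecule is ethyl vinyl ether: C5 carries one hydrogen and the ethoxy group through its oxygen, and it is doubly bonded to C9, a methylene end with two hydrogens. Two bonds form, C4-C9 and C3-C5, while C4-C3 and C5-C9 each drop to a single bond. New in the product is the four-membered carbon ring: the ketone carbon C3 stands between C4, which bears the ethyl group, and C5, which bears the ethoxy group, and C9 is the ring's methylene.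

Geometries from B3LYP-D3(BJ)/def2-SVP; on them electronic energies in the gas phase, barriers from the separated molecules. 30.5 kcal/mol at B3LYP/def2-SVP, 24.0 kcal/mol at B3LYP-D3(BJ)/def2-SVP: this step's barrier moves by -6.5 kcal/mol between the two. In its class 80 steps are computed alike, median move -6.1 kcal/mol; eight of ten are found in the span from -7.0 kcal/mol to -5.1 kcal/mol: this step lies inside that span. What carries over to a next step computed alike is the barrier at B3LYP/def2-SVP plus the class's median, with an allowance of 1.0 kcal/mol, as an estimate of the barrier at B3LYP-D3(BJ)/def2-SVP: eight of ten or more of the counted steps lay inside. By themselves this step's two barriers differ by 6.5 kcal/mol; the sum comes to 24.4 kcal/mol with the median, 0.4 kcal/mol away: within the allowance. This step is itself among the 80 steps counted.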